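`CO[C:5]1=[C:3](C=O)[CH2:2][S:4](=O)(=O)[CH2:8]1>>CO[C:5]([C:3](C=O)=[CH2:2])=[CH2:8].O=[S:4]=O`

`CO[C:5]1=[C:3](Cl)[CH2:2][S:4](=O)(=O)[CH2:8]1>>CO[C:5]([C:3](Cl)=[CH2:2])=[CH2:8].O=[S:4]=O`

Read from left to right, both reactions drawn here are of one class: each is a cheletropic loss of sulfur dioxide from a 3-sulfolene to a diene.

The single change between the two structures is the group on C3: the formyl member has a formyl group there, the chloro member a chlorine atom. Everything else in the drawings is identical. Each reactant is a five-membered ring of one sulfur and four carbons, with two oxygens on the sulfur and one carbon-carbon double bond in the ring. That double bond runs between C3 and C5, and C5 carries a methoxy group in both members. The two methylene carbons, C2 and C8, flank S4. In both reactions C2-S4 breaks and C8-S4 breaks, and no bond forms between atoms that were apart. Within the carbon chain, C2-C3 rises to a double bond, C5-C8 rises to a double bond, and C3-C5 drops to a single bond. The changed group sits on C3, which keeps all its neighbours and is bonded to C2, one of the two carbons that lose sulfur. The products are sulfur dioxide, which leaves as S4 with its two oxygens, and an open-chain diene with methylene ends at C2 and C8, the methoxy group on C5 and the formyl group or the chlorine atom on C3.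

One set of geometries, from B3LYP-D3(BJ)/def2-SVP, serves both levels; the zero of both barriers is the reactant at its lowest located minimum; two barriers that lie 1.0 kcal/mol or less apart count as too close to call; the kind of energy and the medium stay the same throughout: electronic energy, in the gas phase.

At B3LYP-D3(BJ)/def2-SVP, the formyl member has a barrier of 19.8 kcal/mol and the chloro member one of 19.2 kcal/mol; the gap, 0.6 kcal/mol, is too close to call.

At B3LYP-D3(BJ)/def2-TZVP the calculation gives 25.7 kcal/mol for the formyl member and 23.8 kcal/mol for the chloro member: the two lie 1.9 kcal/mol apart, and the chloro member has the lower barrier.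

Between B3LYP-D3(BJ)/def2-SVP and B3LYP-D3(BJ)/def2-TZVP the two barriers move by +5.9 kcal/mol (the formyl member) and +4.6 kcal/mol (the chloro member); taken as the chloro member's barrier less the formyl member's, the gap is -0.6 kcal/mol at B3LYP-D3(BJ)/def2-SVP and -1.9 kcal/mol at B3LYP-D3(BJ)/def2-TZVP, a move of 1.3 kcal/mol.

For the 397 pairs counted in this class, which 293 reactions make up, a gap moves by 0.5 kcal/mol in the median where a barrier moves by 5.1 kcal/mol (sizes alone), and by 1.2 kcal/mol or less in eight pairs of ten; the order that is called at B3LYP-D3(BJ)/def2-SVP, in 225 pairs, stands at B3LYP-D3(BJ)/def2-TZVP in 183, is turned round in none and is too close to call in 42; the count holds this pair too.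

As for a further pair of this class, the estimate of the gap at B3LYP-D3(BJ)/def2-TZVP is the gap at B3LYP-D3(BJ)/def2-SVP, to within 1.2 kcal/mol in eight cases of ten; against a gap's 0.5 kcal/mol, a barrier's own median move is 5.1 kcal/mol: twice as much or more; how true either level is lies outside these numbers.

This pair's own move of the gap, 1.3 kcal/mol, lies beyond the 1.2 kcal/mol of eight in ten; too close to call at B3LYP-D3(BJ)/def2-SVP, the pair's order is called at B3LYP-D3(BJ)/def2-TZVP: the chloro member has the lower barrier.

How often such an estimate holds was counted on some computed cases of the class; for further cases it may hold less often.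

With the geometries unchanged, a better level, ωB97M-V/def2-TZVP, gives barriers of 33.6 kcal/mol for the formyl member and 32.1 kcal/mol for the chloro member.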